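Exam question: starting from the drawn structures, follow the step `C1CC[CH:2]=[N+:4]([O-:3])C1.CS[C:9]#[C:6]C>>CS[C:9]1=[C:6](C)[C@H:2]2CCCC[N:4]2[O:3]1` along its path and locate its transition state.

Answer: on the left stand two molecules. One is a six-membered ring of five carbons and one nitrogen, N4. N4 carries a formal positive charge and bears O3, which carries a formal negative charge. N4 is joined to C2 by a double bond and to a ring methylene group by a single bond. C2 bears one hydrogen and another ring methylene group, so this reacting carbon sits next to the nitrogen inside the ring. The other molecule has no ring: C6 and C9 are joined by a triple bond, C6 bears a methyl group, and C9 bears a methylsulfanyl group through its sulfur atom.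

The right-hand side links the two: C2 is bonded to C6 and O3 to C9, so a five-membered ring of O3, N4, C2, C6 and C9 closes, and it shares C2-N4 with the six-membered ring. Two bonds form, C2-C6 and O3-C9. C2-N4 drops to a single bond. C6-C9 is drawn triple on the left and double on the right. The methyl group stays on C6, the sulfur stays on C9, and C2 keeps its hydrogen.

The step drawn here, read from left to right, is a 1,3-dipolar cycloaddition of a nitrone to an alkyne. The path has a single stage.

For the energies along the path, what follows is electronic energy at B3LYP-D3(BJ)/def2-SVP in the gas phase, with each barrier counted from the complex of the two partners, wherever nothing else is named. For the bonds, by bond order is meant the Wiberg bond order in the IAO basis, by charge the IAO charge.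

The atoms to watch are C2 with C6 and O3 with C9. 26% into the stretch of the path in which the bonds change, the electronic energy at B3LYP-D3(BJ)/def2-SVP in the gas phase stands at 14.7 kcal/mol above the complex of the two partners; C2-C6 is 2.42 Å long (bond order 0.15), O3-C9 is 2.37 Å long (0.14).

Where does the transition state lie? 42% of the stretch of the path in which the bonds change lies before the transition state. The two forming bonds have made 30% of their change in bond order at the transition state, on average: by that measure (under 40% early, over 60% late) it is early; where it lies on the way, in per cent of the stretch, is another measure.

How high is the transition state? The calculation finds a barrier of 16.9 kcal/mol above the complex of the two partners, in electronic energy at B3LYP-D3(BJ)/def2-SVP in the gas phase. The same saddle point carries a barrier of 19.3 kcal/mol above the complex of the two partners, in electronic energy at ωB97M-V/def2-TZVP//B3LYP-D3(BJ)/def2-SVP in the gas phase.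

How long are C2-C6 and O3-C9 past the transition state? 49% into the stretch of the path in which the bonds change, the electronic energy at B3LYP-D3(BJ)/def2-SVP in the gas phase stands at 16.3 kcal/mol above the complex of the two partners; C2-C6 is 2.10 Å long (bond order 0.43), O3-C9 is 2.14 Å long (0.35).

The path goes on beyond the point at 49% of that stretch: the energy there is still 51.9 kcal/mol above the minimum at the product end of the path. The step has a reaction energy that comes to -35.6 kcal/mol between the minima at the two ends of the path, in electronic energy at B3LYP-D3(BJ)/def2-SVP in the gas phase.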